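`CC(O)[NH:9][O:4][CH2:7]C`

Two bonds change in this step. C7-N9 forms and C7-O4 breaks. In the reactant `CC(O)[NH:9][O:4][CH2:7]C` the carbon C7 hangs on O4, and O4 is bonded to N9. In the product `C[C@H](O)[N@@H+:9]([O-:4])[CH2:7]C` the same carbon is bonded to N9, which now carries a formal positive charge, and O4 carries a formal negative one. C7, O4 and N9 make a ring of three atoms at the saddle point.

What is changed between the two reactions? In `C[CH2:7][O:4][NH:9]C(C)O` C7 bears a methyl group; in `[CH3:7][O:4][NH:9]C(C)O` a hydrogen stands in its place. The varied group sits directly on C7, the atom that takes part in both changing bonds. Nothing else in the molecule differs.

What does this one group do to the barrier? For what comes next, energies are given in electronic energy at B3LYP-D3/TZVP in the gas phase, unless something else is named, and a barrier is counted from the reactant as the data set optimised it on its own. The energies are the RGD1 data set's own, at B3LYP-D3/TZVP; the set assigned each saddle point to its reaction with a trained classifier and reports no path followed from any of them at a DFT level; bond orders and charges are ours, at B3LYP-D3(BJ)/def2-SVP on the data set's geometries. The calculation finds that going from the hydrogen member to the methyl member raises the barrier in electronic energy at B3LYP-D3/TZVP in the gas phase (above the reactant as the data set optimised it on its own) by 3.4 kcal/mol, from 67.4 kcal/mol to 70.8 kcal/mol.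

Where does each reaction come out in energy? According to the calculation, the reaction energy in electronic energy at B3LYP-D3/TZVP in the gas phase (between the molecules of the two sides, each as the data set optimised it on its own) for the methyl member, 9.1 kcal/mol, is higher than that for the hydrogen member, 4.4 kcal/mol.

How does the breaking bond look at the two saddle points? C7 gives up its bond to O4, and the calculation gives this comparison: C7-O4 at the transition state of the methyl member, 1.96 Å, is longer than that bond at the transition state of the hydrogen member, 1.90 Å.

And the bond to nitrogen? By the same calculation, C7-N9 at the transition state of the methyl member, 1.88 Å, is longer than that bond at the transition state of the hydrogen member, 1.83 Å.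

How much of their change have the two bonds made at the saddle point? Here by bond order is meant the Wiberg bond order in the IAO basis, at B3LYP-D3(BJ)/def2-SVP on the data set's geometries. The calculation finds that the mean share of their change in bond order that the two forming and breaking bonds have made at the transition state of the hydrogen member, 56%, and that at the transition state of the methyl member, 57%, are about the same. On the position of the saddle point, the transition state is central in both members.

How evenly do the two bonds change? The calculation finds that the synchronicity at the transition state of the hydrogen member, 0.90, is larger than that at the transition state of the methyl member, 0.84.

Does the C7-O4 distance at the transition state go along with the barrier in this pair?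

In this pair the lower barrier in electronic energy at B3LYP-D3/TZVP in the gas phase goes with the shorter C7-O4 distance at the transition state.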